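At the reactant end of the path, before any bond has started to change, both molecules still have every bond as drawn. The whole step runs `C[CH:5]=[N+:8]=[N-:2].CC[CH:3]=[S:9]>>CC[C@H:3]1[N:2]=[N:8][C@@H:5](C)[S:9]1`. As drawn, from left to right, this step is a 1,3-dipolar cycloaddition of a diazo compound to a thiocarbonyl group. What I want from a scheme is who ends up joined to whom, and that starts with what each partner carries.

The left-hand partner is `C[CH:5]=[N+:8]=[N-:2]`, which is diazoethane. Its reacting part is a chain of three atoms, carbon, nitrogen, nitrogen. C5 carries a methyl group and one hydrogen and is double-bonded to N8. N8 is the middle atom of the chain and has a formal positive charge. It is double-bonded to N2, the terminal atom, which has a formal negative charge and no other neighbour.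

The other partner is `CC[CH:3]=[S:9]`, which is propanethial, a thioaldehyde. C3 carries an ethyl group and one hydrogen and is double-bonded to S9, and S9 has no other neighbour. So the methylene end of the ethyl group stands next to C3, while the methyl group stands on C5 of the diazo partner.

Now read across to the right-hand side, `CC[C@H:3]1[N:2]=[N:8][C@@H:5](C)[S:9]1`. Follow the ring round: C3, N2, N8, C5, S9 and back to C3. That makes a ring of five atoms, with one sulfur, two nitrogens and two carbons.

Two bonds form to make that ring. C5-S9 forms between the diazo carbon and the sulfur, and N2-C3 forms between the terminal nitrogen and the thiocarbonyl carbon. Each end of the diazo chain thus takes one end of the carbon-sulfur double bond. C5-N8 drops to a single bond, and S9-C3 drops to a single bond. N8 and N2 are drawn double-bonded on both sides of the scheme, and the formal charges of the left-hand side are gone on the right. Sulfur now links C3 and C5, which keep their ethyl and methyl groups and one hydrogen each, and both carbons are drawn with a defined configuration. No hydrogen moves and no atom leaves. At the saddle point the reacting atoms form a ring of five atoms: C5, N8, N2, C3 and S9.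

Counted from the complex of the two partners, the energies are electronic, at B3LYP-D3(BJ)/def2-SVP in the gas phase; how far a bond has come is measured by the share made of its change in Wiberg bond order from end to end of the path. 4.2 kcal/mol is the barrier, -28.9 kcal/mol the reaction energy. The saddle point in numbers: C5-S9 2.50 Å (bond order 0.30) and N2-C3 2.29 Å (bond order 0.29). On the mean the two forming bonds have come 27% of their way at the saddle point; the 49 steps of its class computed alike show a median of 31%, eight of ten between 27% and 37%: this step lies at the lower edge of that span, within a point of its end. Halved at the median of their reaction energies, -23.1 kcal/mol, these steps show a median of 28% at the saddle points of the more downhill half and of 36% in the other half: in this class the bonds have come less far at the saddle points of the more downhill steps; this step is of the more downhill half. Over 154 classes computed alike the classes' saddle points lie at a median of 26% in the most downhill third of the classes, by their median reaction energies (-108.0 kcal/mol to -35.0 kcal/mol), of 39% in the middle third and of 51% in the third at the uphill end (-10.0 kcal/mol to +38.3 kcal/mol); this step's class, at -23.1 kcal/mol, stands in the middle third; for related steps textbooks know this direction, the more downhill the earlier the saddle point, as the Hammond postulate. Eight of ten or more of the steps of this step's class keep within 6 points of its median; allow for as much on a next step of the class; less far the more downhill that next step is. For steps of this kind the more reliable ωB97M-V/def2-TZVP puts the reaction energy about 8 kcal/mol lower than B3LYP-D3(BJ)/def2-SVP does, which would make it about -37 kcal/mol for this step. At ωB97M-V/def2-TZVP the median reaction energy for this step's class would be about -31 kcal/mol in place of -23.1 kcal/mol.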